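Student: How do the two new ring bonds form in this step?

Tutor: Which of them has come further by the time the saddle point is reached? Start with the drawing: `O=[C:3]=[C:2](Cl)Cl.CC[C:4]#[C:7]F>>CC[C:4]1=[C:7](F)[C:2](Cl)(Cl)[C:3]1=O`. As drawn, from left to right, this step is a [2+2] cycloaddition of a ketene with an alkyne to a cyclobutenone. Partner A is `O=[C:3]=[C:2](Cl)Cl`, which bears C2 and C3, and partner B is `CC[C:4]#[C:7]F`, which bears C4 and C7.

Two bonds form, C2-C7 and C3-C4. The product holds a four-membered ring. C2 carries two chlorine atoms and C3 the oxygen, while C4 carries the ethyl group and C7 the fluorine. C2-C3 drops to a single bond. C4-C7, drawn triple on the left, is drawn double on the right. Does C3 pick up C4 at the same pace as C2 picks up C7? Which partner gives electrons, and what does it cost to bend each one into shape?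

A word on the measures: the bond orders are of Wiberg's kind, in the IAO basis and the charges are IAO charges, at B3LYP-D3(BJ)/def2-SVP. The optimised saddle point has 2.76 Å for C2-C7 and 1.67 Å for C3-C4 at the transition state. How far has each bond come? C3-C4 has covered 62% of the way to its product bond order, and C2-C7 has covered 15% of the way to its product bond order. At the transition state, C3-C4 is further along than C2-C7. Where does that place the saddle point between the two ends? On average the two forming bonds stand at 39% of their change in bond order at the transition state, and the saddle point is early.

Now the electrons. Comparing the frontier orbitals, the gap from the HOMO of partner B to the LUMO of partner A at B3LYP-D3(BJ)/def2-SVP, 4.6 eV, is smaller than the gap from the HOMO of partner A to the LUMO of partner B at B3LYP-D3(BJ)/def2-SVP, 7.8 eV. Next come the charges on the atoms of C3-C4. For the one atom, the path starts with C3 with a charge of 0.41 e at the reactant end of the path and passes through C3 with a charge of 0.29 e at the transition state. For the other, it starts with C4 with a charge of -0.13 e at the reactant end of the path and passes through C4 with a charge of -0.05 e at the transition state.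

What does bending each partner into shape cost? From here on energies enter, and unless something else is named, barriers are counted from the complex of the two partners and given in free energy (low modes after Grimme, 1 atm), in the gas phase, at ωB97M-V/def2-TZVP//B3LYP-D3(BJ)/def2-SVP. The electronic distortion energy of partner A at B3LYP-D3(BJ)/def2-SVP in the gas phase, 31.3 kcal/mol, is larger than that of partner B, 11.0 kcal/mol. Against that stands an electronic interaction energy of -31.5 kcal/mol between the two distorted partners at the transition state at B3LYP-D3(BJ)/def2-SVP in the gas phase.

How high is the climb, then? The calculation gives a barrier of 23.1 kcal/mol above the complex of the two partners, in free energy (low modes after Grimme, 1 atm) at ωB97M-V/def2-TZVP//B3LYP-D3(BJ)/def2-SVP in the gas phase. And where does the step end? It ends with a reaction energy of -63.2 kcal/mol between the minima at the two ends of the path, in free energy (low modes after Grimme, 1 atm) at ωB97M-V/def2-TZVP//B3LYP-D3(BJ)/def2-SVP in the gas phase.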